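I start at the reactant end of the path, with the two molecules as drawn. The reaction is `CC[CH:1]=[N+:4]=[N-:8].c1ccc([C:5]#[CH:9])nc1>>CC[C@H:1]1[N:4]=[N:8][C:5](c2ccccn2)=[CH:9]1`. I read the left side atom by atom. C1 carries an ethyl group and one hydrogen. C1 is double-bonded to N4, and N4 is double-bonded to N8. N4 has the formal plus charge and N8 the formal minus charge. The other molecule has a carbon-carbon triple bond between C5 and C9. C9 is the terminal carbon and carries one hydrogen. C5 carries a pyridine ring, joined through the ring carbon next to the ring nitrogen.

The step drawn here, read from left to right, is a 1,3-dipolar cycloaddition of a diazo compound to an alkyne.

Now the right side. I count a five-membered ring: C1, N4, N8, C5, C9. The ethyl group stays on C1. The pyridine ring stays on C5. Two bonds form, C1-C9 and N8-C5. C1-N4 drops to a single bond. C9-C5 goes from a triple bond to a double bond. That is the bookkeeping done, and the drawing can take me no further.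

I fix the terms now. Unless something else is named, an energy here is an electronic energy at B3LYP-D3(BJ)/def2-SVP in the gas phase and a barrier is counted from the complex of the two partners. Likewise, the bond orders are of Wiberg's kind, in the IAO basis.

Where does the transition state lie? The transition state comes at 26% of the stretch of the path in which the bonds change.

How far have the bond changes come in that structure? Judged by how far the bond changes have come at the transition state, 24% on average (under 40% early, over 60% late), the transition state is early; the per cent of the stretch says where it lies on the way, which is another measure.

I look at C1 and C9, then at N8 and C5. 26% into the stretch of the path in which the bonds change, the electronic energy at B3LYP-D3(BJ)/def2-SVP in the gas phase stands at 14.2 kcal/mol above the complex of the two partners; C1-C9 is 2.15 Å long (bond order 0.34), N8-C5 is 2.55 Å long (0.17).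

How high is the climb? The calculation gives a barrier that comes to 14.2 kcal/mol in electronic energy above the complex of the two partners at B3LYP-D3(BJ)/def2-SVP in the gas phase. Beside it stands a barrier that comes to 16.1 kcal/mol in electronic energy above the complex of the two partners at ωB97M-V/def2-TZVP//B3LYP-D3(BJ)/def2-SVP in the gas phase.

Do C1-C9 and N8-C5 change together or one after the other? Along the path C1-C9 changes before N8-C5. In the calculation, the path runs in one stage.

Which of the two has come further at the transition state? At the transition state, N8-C5 is less advanced than C1-C9.

Where along the stretch is each of them half changed? C1-C9 is half changed at 36% of the stretch of the path in which the bonds change, and N8-C5 is half changed at 64% of that stretch.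

I stay with C1-C9 and N8-C5 and move on along the path. 98% into the stretch of the path in which the bonds change, the electronic energy at B3LYP-D3(BJ)/def2-SVP in the gas phase stands at 39.3 kcal/mol below the complex of the two partners; C1-C9 is 1.51 Å long (bond order 1.01), N8-C5 is 1.56 Å long (0.97). The path goes on beyond the point at 98% of that stretch: the energy there is still 15.8 kcal/mol above the minimum at the product end of the path. The calculation gives a -55.1 kcal/mol reaction energy in electronic energy between the minima at the two ends of the path at B3LYP-D3(BJ)/def2-SVP in the gas phase.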